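Notes to self on the fragmentation `C[C:4](N)([N:3]=[CH2:8])[C:1](=O)O>>C[C:4](N)=[N+:3]=[CH-:8].O=[CH:1]O`. Start with what sits where in `C[C:4](N)([N:3]=[CH2:8])[C:1](=O)O`. C4 is a quaternary carbon: it carries a methyl group, an amino group, the imine nitrogen N3 and the carboxyl carbon C1. N3 is double-bonded to C8, a terminal methylene carbon, and H8 is one of the hydrogens on C8. C1 is the carbon of a carboxylic acid group.

The products are `C[C:4](N)=[N+:3]=[CH-:8]`, drawn with a formal positive charge on N3 and a formal negative charge on C8, and `O=[CH:1]O`. Reading the two sides against each other gives the bond list. C1-H8 forms. C8-H8 breaks. C4-C1 breaks. C4-N3 rises to a double bond. The reacting atoms H8, C8, N3, C4 and C1 close a ring of five atoms in the transition state.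

What one would expect from the structures alone, as a forecaster argued it. The forecaster reasoned that the carbonyl carbon could begin to accept the hydrogen while all heavy-atom bonds were still in place. It reasoned that cutting the carbon-carbon bond at the start would leave an unstabilised carbanion on the quaternary carbon (a mistaken premise, since such a carbanion would be stabilised by conjugation with the imine), so the hydrogen should be attached before the cleavage. The cleavage was expected to finish beyond the single saddle point, so the path should run as two stages. The forecaster judged the charge-separated fragment to be a high-energy product, so the saddle point should come late. The forecaster argued that the ring of five, the poorly hydridic hydrogen and the costly product should all push the barrier up.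

Conventions before any number: unless something else is named, an energy here is an electronic energy at B3LYP-D3(BJ)/def2-SVP in the gas phase, and a barrier is counted from the minimum at the reactant end of the path. Also, bond orders are Wiberg bond orders in the IAO basis and charges are IAO charges.

Now along the path, from the reactant end. The thing to look at near the start of the stretch is where H8 stands between its two carbons and what length C4-C1 has there: 2% into the stretch of the path in which the bonds change, the electronic energy at B3LYP-D3(BJ)/def2-SVP in the gas phase stands at 12.4 kcal/mol above the minimum at the reactant end of the path; C1-H8 is 2.26 Å long (bond order 0.02), C8-H8 is 1.10 Å long (0.92), C4-C1 is 1.80 Å long (0.76).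

Next question: do the two bonds to H8 trade off against each other? The calculation gives a clear answer: along the path C1-H8 and C8-H8 change together. On the sequence of hydrogen attachment and carbon-carbon cleavage: the blind forecast that C1-H8 would change before C4-C1 along the path has the numbers leaning against it: near the start of the stretch they put C4-C1 ahead, though not by enough on every measure for a firm call. On the number of stages: the forecast that the path would run in two stages does not hold: along the path the bonds change in one stage.

Where is the top? The calculation says that the transition state lies at 61% of the stretch of the path in which the bonds change. On the position of the saddle point: the blind forecast that the transition state would be late holds: judged by how far the bond changes have come, the transition state is late.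

How high is it? The calculation gives a 53.8 kcal/mol barrier in electronic energy above the minimum at the reactant end of the path at B3LYP-D3(BJ)/def2-SVP in the gas phase. On the same geometry, the second level gives a 61.7 kcal/mol barrier in electronic energy above the minimum at the reactant end of the path at ωB97M-V/def2-TZVP//B3LYP-D3(BJ)/def2-SVP in the gas phase. On the height: the blind forecast of 55.0 kcal/mol for the barrier in electronic energy above the minimum at the reactant end of the path at B3LYP-D3(BJ)/def2-SVP in the gas phase came out 1.2 kcal/mol too high, which counts as a hit.

Finally the product end of the stretch. Look again at the same three bonds, and at the energy of the two fragments lying next to each other: 98% into the stretch of the path in which the bonds change, the electronic energy at B3LYP-D3(BJ)/def2-SVP in the gas phase stands at 41.9 kcal/mol above the minimum at the reactant end of the path; C1-H8 is 1.12 Å long (bond order 0.81), C8-H8 is 1.89 Å long (0.10), C4-C1 is 2.62 Å long (0.04).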